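`C[C:9]1=[CH:4][S:8][C@H:6]1c1ccco1`

How much does the group on C6 matter when this small sulfur ring opens, and what else changes along with it?

Let us start at that one position. C6 carries, in turn, a 2-furyl, a 1,3-dioxolan-2-yl, an isopropoxy and a 3-pyridyl group, and everything else in the molecule stays the same. Take the 2-furyl member as drawn: `C[C:9]1=[CH:4][S:8][C@H:6]1c1ccco1>>C/[C:9]([CH:4]=[S:8])=[CH:6]\c1ccco1`. The reactant is a four-membered ring of one sulfur and three carbons. Its atoms are S8, C4, C9 and C6, with a methyl group on C9 and a double bond between C9 and C4.

One bond breaks, S8-C6, and the ring becomes an open chain. In the same step S8-C4 rises to a double bond, C9-C6 rises to a double bond and C4-C9 drops to a single bond. The other three members open in the same way, for instance `CC1=CS[C@H]1C1OCCO1` to `C/C(C=S)=C\C1OCCO1`.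

Now look at where the difference sits: directly on C6, one of the two atoms of the bond that breaks. The members fall into groups by the atom attached there. In `CC1=CS[C@@H]1OC(C)C` it is an oxygen, the one of the isopropoxy group. In the other three it is a carbon of a ring. The 2-furyl group is a five-membered ring with one oxygen and the 3-pyridyl group, as in `CC1=CS[C@H]1c1cccnc1`, a six-membered ring with one nitrogen. The 1,3-dioxolan-2-yl group is a saturated five-membered ring with two oxygens, and its attached carbon stands between those two.

So, how high is the climb for each member, and which other quantity moves with it? Energies need a convention: unless something else is named, barriers are counted from the reactant at its lowest located minimum and given in electronic energy, in the gas phase, at ωB97M-V/def2-TZVP//B3LYP-D3(BJ)/def2-SVP. The four ring openings line up, in rising order of the barrier in electronic energy above the reactant at its lowest located minimum at ωB97M-V/def2-TZVP//B3LYP-D3(BJ)/def2-SVP in the gas phase: the isopropoxy member, 14.4 kcal/mol; the 2-furyl member, 22.6 kcal/mol; the 3-pyridyl member, 26.5 kcal/mol; the 1,3-dioxolan-2-yl member, 31.0 kcal/mol. Between them lies a range of 16.6 kcal/mol between the lowest and the highest value of the barrier in electronic energy above the reactant at its lowest located minimum at ωB97M-V/def2-TZVP//B3LYP-D3(BJ)/def2-SVP in the gas phase in the series.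

Now the reaction energies. The four products stand, in rising order of the reaction energy in electronic energy between the reactant and the product, each at its lowest located minimum at ωB97M-V/def2-TZVP//B3LYP-D3(BJ)/def2-SVP in the gas phase: the isopropoxy member, -9.6 kcal/mol; the 2-furyl member, -7.1 kcal/mol; the 3-pyridyl member, -2.6 kcal/mol; the 1,3-dioxolan-2-yl member, 1.2 kcal/mol. Does the reaction energy go along with the barrier here?

Among the four members, the reaction energy between the reactant and the product, each at its lowest located minimum rises with the barrier in electronic energy above the reactant at its lowest located minimum at ωB97M-V/def2-TZVP//B3LYP-D3(BJ)/def2-SVP in the gas phase.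

Next comes the transition state itself. By bond order is meant the Wiberg bond order in the IAO basis, by charge the IAO charge, at B3LYP-D3(BJ)/def2-SVP. As for its place on the path, the transition state is central in all four members. How long is the breaking bond there? The optimised structures have S8-C6 measuring 2.48 Å at the transition state of the 2-furyl member and S8-C6 measuring 2.48 Å at the transition state of the 1,3-dioxolan-2-yl member. The remaining two members show S8-C6 measuring 2.47 Å at the transition state of the isopropoxy member and S8-C6 measuring 2.49 Å at the transition state of the 3-pyridyl member.

What about the charges on the two atoms of that bond? On the carbon side the calculation finds a charge of -0.07 e on C6 at the transition state of the 2-furyl member and a charge of -0.07 e on C6 at the transition state of the 1,3-dioxolan-2-yl member. Beside these stand a charge of 0.16 e on C6 at the transition state of the isopropoxy member and a charge of -0.05 e on C6 at the transition state of the 3-pyridyl member. For the sulfur atom the members stand, in rising order of the charge on S8 at the transition state: the isopropoxy member, -0.19 e; the 2-furyl member, -0.11 e; the 1,3-dioxolan-2-yl member, -0.08 e, and the 3-pyridyl member, -0.08 e, about the same. Does the charge on S8 at the transition state go along with the barrier?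

Among the four members, in every pair that differs in both, the lower barrier in electronic energy above the reactant at its lowest located minimum at ωB97M-V/def2-TZVP//B3LYP-D3(BJ)/def2-SVP in the gas phase goes with the more negative charge on S8 at the transition state; in one further pair the barrier differs though that charge does not.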